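In this reaction, `N#Cc1cccc([C@@H:1]2[CH2:9][C:8](=O)[O:7]2)c1>>N#Cc1cccc([CH:1]=[O:7])c1.O=[C:8]=[CH2:9]`, which bonds have to break and which have to change their order?

As drawn, from left to right, this step is a [2+2] cycloreversion of a beta-lactone to a ketene and a carbonyl compound.

Four bonds carry the change. C9-C1 breaks and O7-C8 breaks. C9-C8 rises to a double bond, and C1-O7 rises to a double bond. Each of these last two is already present in the reactant as a single bond, so no new bond joins two atoms that were apart.

Now take the reactant slowly. It holds one four-membered ring, a lactone. Go round that ring: C1 is bonded to C9, C9 to C8, C8 to O7, and O7 back to C1. The two bonds that break lie opposite each other in this ring, and the two that gain order lie opposite each other as well.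

Next, see what each ring atom carries. C1 is the stereocentre as drawn: it bears one hydrogen and an aromatic ring, and on that aromatic ring a cyano group stands meta to C1. C9 is a methylene group with two hydrogens. C8 is the carbonyl carbon of the lactone, with a doubly bonded oxygen outside the ring. O7 is the ring oxygen, and it bears nothing beyond its bonds to C8 and C1.

Two molecules are the result. In the aldehyde, C1 bears its hydrogen, its aromatic ring and a double bond to O7, and it is a stereocentre no more. In the ketene, C8 carries two double bonds, one to C9 and one to its carbonyl oxygen, while C9 keeps its two hydrogens.

In this class one molecule passes through the saddle point; level, geometries and harmonic frequencies: B3LYP-D3(BJ)/def2-SVP, gas phase; both barriers count from the reactant at its lowest located minimum. The energy that vibrations keep at absolute zero, the zero-point energy, differs between starting point and saddle point: that difference is added. The barrier goes from 47.2 kcal/mol in electronic energy to 44.4 kcal/mol with zero-point energy: by -2.8 kcal/mol. In the 166 reactions counted for this class the median correction is -3.0 kcal/mol, four in five from -3.5 kcal/mol to -2.6 kcal/mol. For a further reaction of the class: its electronic barrier less 3.0 kcal/mol, margin 0.5 kcal/mol: enough in at least four of five counted reactions. What the median correction gives here, 44.2 kcal/mol, misses the computed 44.4 kcal/mol by 0.2 kcal/mol: inside the margin. With the geometries unchanged, a better level, ωB97M-V/def2-TZVP, gives this step an electronic barrier of 54.3 kcal/mol.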